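`[CH2:2]=[NH+:9][CH2-:4].COC(=O)O[CH:3]=[CH2:8]`

Five atoms, C2, N9, C4, C3 and C8, make up the ring in which the bonds change in the reaction as drawn: `[CH2:2]=[NH+:9][CH2-:4].COC(=O)O[CH:3]=[CH2:8]>>COC(=O)O[C@H:3]1[CH2:4][NH:9][CH2:2][CH2:8]1`. The step drawn here, read from left to right, is a 1,3-dipolar cycloaddition of an azomethine ylide to an alkene. The first reactant, `[CH2:2]=[NH+:9][CH2-:4]`, is the ylide, a chain of three heavy atoms: the methylene carbon C2 is double-bonded to N9, N9 carries one hydrogen and a formal positive charge, and the methylene carbon C4 carries a formal negative charge. The second reactant, `COC(=O)O[CH:3]=[CH2:8]`, is the alkene, whose double bond joins C3 to the terminal methylene carbon C8. C3 bears one hydrogen and the methoxycarbonyloxy group, attached through an oxygen atom. The product, `COC(=O)O[C@H:3]1[CH2:4][NH:9][CH2:2][CH2:8]1`, is a single neutral molecule built on a saturated five-membered ring that contains one nitrogen atom. Two bonds are new on the product side. C2-C8 forms between a methylene end of the ylide and the methylene end of the alkene. C4-C3 forms between the other methylene end of the ylide and the alkene carbon that bears the methoxycarbonyloxy group. No bond is gone outright: C2-N9 drops to a single bond, and C8-C3 drops to a single bond. In the product, neither N9 nor C4 carries a formal charge. C3 is a stereocentre there, drawn with one configuration, and it stands one carbon away from N9, through C4. In this class two molecules become one; each reaction energy is the difference between the separate, relaxed molecules of the two sides: what the product side has, less what the reactant side has; the geometries, the harmonic frequencies and the energies all come from one level, B3LYP-D3(BJ)/def2-SVP in the gas phase; each species counts as an ideal gas at 1 atm, 298.15 K. The electronic reaction energy of this step, -68.2 kcal/mol, becomes -48.5 kcal/mol in free energy: the correction amounts to +19.7 kcal/mol. +14.7 kcal/mol is the entropy term by itself: two freely moving molecules have become one, which trades translation and rotation for vibration; the remaining +5.0 kcal/mol of the correction comes from zero-point energy and thermal enthalpy. For the 22,021 computed steps of whatever class in which two molecules become one, the largest with 28 non-hydrogen atoms, the corrections have their median at +18.1 kcal/mol; +16.1 kcal/mol to +19.7 kcal/mol holds four in five; where no class is known, add 18.1 kcal/mol to the electronic reaction energy and keep a margin of 2.0 kcal/mol. That margin comes from the classes counted, most of them cycloadditions, and does not hold for every class: many steps that join two molecules add only about 15 kcal/mol. Counting this class alone, 449 steps give a median correction of +18.7 kcal/mol, four in five between +17.6 kcal/mol and +19.7 kcal/mol; the step told here stands at the upper end of that range. To estimate the reaction energy in free energy of a further step of this class, add 18.7 kcal/mol to its electronic reaction energy and allow 1.1 kcal/mol, that range's farthest reach from its median; it is the correction's spread that the margin measures: how accurate the reaction energy is at this level is another matter. On this step the coarser rule gives -50.1 kcal/mol against -48.5 kcal/mol computed: 1.6 kcal/mol apart, inside the coarser rule's margin of 2.0 kcal/mol. By the class's median, -68.2 kcal/mol plus 18.7 kcal/mol, the estimate for this step is -49.5 kcal/mol: a gap of 1.0 kcal/mol to the computed -48.5 kcal/mol, inside the class's margin of 1.1 kcal/mol; on this step the class's rule is the closer of the two.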